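`N#C[C:5]1=[C:9](C#N)[C@H:1]2[CH2:10][CH2:4][C@@H:11]1[CH:2]=[C:8]2c1ccc(Cl)cc1`

What becomes of C1-C10 and C11-C4 in this reaction? Look for them in the step as drawn: `N#C[C:5]1=[C:9](C#N)[C@H:1]2[CH2:10][CH2:4][C@@H:11]1[CH:2]=[C:8]2c1ccc(Cl)cc1>>N#C[c:5]1[c:9](C#N)[cH:1][c:8](-c2ccc(Cl)cc2)[cH:2][cH:11]1.[CH2:10]=[CH2:4]`.

The step drawn here, read from left to right, is a retro-Diels-Alder loss of an alkene from a bicyclooctadiene to an arene.

Start with the reactant, `N#C[C:9]1=[C:5](C#N)[C@H:11]2[CH:2]=[C:8](c3ccc(Cl)cc3)[C@@H:1]1[CH2:10][CH2:4]2`. What do you see at its centre? C1 and C11 are the two bridgeheads, each with one hydrogen, and three bridges run between them: C9 and C5, C8 and C2, C10 and C4. C9-C5 is drawn as a double bond, and so is C2-C8. C10 and C4 are both methylene carbons, joined by a single bond. What sits on those bridges? A cyano group stands on C5 and another on C9, C8 carries a para-chlorophenyl group, and C2 has one hydrogen.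

Now take the step. C1-C10 breaks and C11-C4 breaks, and the two-carbon bridge leaves. What is it on the product side? It is ethene, `[CH2:10]=[CH2:4]`, in which C4-C10 rises to a double bond. And what do you have on the other side? You have `N#C[c:5]1[cH:11][cH:2][c:8](-c2ccc(Cl)cc2)[cH:1][c:9]1C#N`, a benzene ring made of C1, C9, C5, C11, C2 and C8, with the cyano groups on the neighbouring carbons C5 and C9 and the para-chlorophenyl group on C8. Does any pair of atoms become bonded that was apart in the reactant? No. C1-C9, C1-C8, C5-C11 and C11-C2 are drawn single in the reactant, and in the product they are bonds of the benzene ring, as are C9-C5 and C2-C8.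

Only the level of the energy changes: the geometries are those of B3LYP-D3(BJ)/def2-SVP; the energies are electronic, in the gas phase; reaction energies are differences between the separate, relaxed molecules of the two sides.

This step's reaction energy is -3.2 kcal/mol at B3LYP/def2-SVP and 4.5 kcal/mol at B3LYP-D3(BJ)/def2-SVP; that is a shift of +7.7 kcal/mol; so the reaction energy changes sign with the level.

Within the class, over 149 counted steps, shifts run from +7.2 kcal/mol to +9.4 kcal/mol in eight cases of ten, with a median of +8.0 kcal/mol; among those counted, this step lies inside that span.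

For a further step of this class, the class's rule gives its reaction energy at B3LYP-D3(BJ)/def2-SVP as the one at B3LYP/def2-SVP plus 8.0 kcal/mol; the margin is 1.4 kcal/mol (how far the span above reaches from its median); that margin is on the change of level alone.

This step by the rule: -3.2 kcal/mol plus 8.0 kcal/mol comes to 4.8 kcal/mol; the calculation at B3LYP-D3(BJ)/def2-SVP has 4.5 kcal/mol; 0.3 kcal/mol apart, inside the margin.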